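Bonds at stake in `C[C:9](=O)[CH2:7]N/[C:2](C)=[N:5]/O>>C[C:9](=O)[N:5](O)[C@@:2]1(C)N[CH2:7]1`: C7-C2 forms, C9-N5 forms, C7-C9 breaks and C2-N5 drops to a single bond. The bonds that change in this step: a carbon-carbon bond forms, a carbon-nitrogen bond forms, a carbon-carbon bond breaks and a carbon-nitrogen double bond becomes a single bond; the members of its class, steps that start from one molecule, drawn from a public data set and recomputed here, share this pattern. Membership goes by the changing bonds and by which of them share an atom, not by what else the molecule bears; the largest member has 10 non-hydrogen atoms. The reactant is one open chain. C9 is a ketone carbonyl carbon with a methyl group on it, and its other neighbour is C7, a methylene carbon. C7 is bonded to an unlabelled nitrogen that carries one hydrogen, and that nitrogen is bonded to C2. C2 bears a methyl group and is double-bonded to N5, and N5 bears a hydroxyl group. At the saddle point the reacting atoms C7, C2, N5 and C9 make a ring of four atoms. In the product, `C[C:9](=O)[N:5](O)[C@:2]1(C)[CH2:7]N1`, the new C7-C2 bond closes a ring of three atoms: C2, C7 and that nitrogen. C7-C9 is lost, which leaves C7 as the ring methylene. The new C9-N5 bond puts the acetyl group on N5, which also bears the hydroxyl group. C2 now has four single bonds: to its methyl group, C7, the ring nitrogen and N5. One level throughout, B3LYP-D3(BJ)/def2-SVP, gas phase, geometries and harmonic frequencies included; in this class one molecule passes through the saddle point; each barrier is taken from the minimum at the reactant end of the path. The energy that vibrations keep at absolute zero, the zero-point energy, differs between starting point and saddle point: that difference is added to the electronic barrier. This step's barrier is 74.4 kcal/mol in electronic energy and 73.2 kcal/mol with zero-point energy: a correction of -1.2 kcal/mol. The class is counted over 99 steps: their median correction is -2.4 kcal/mol, and four in five of them fall between -3.3 kcal/mol and -1.5 kcal/mol; the step told here lies over that range. The rule to carry over: electronic barrier less 2.4 kcal/mol gives the barrier with zero-point energy, within 0.9 kcal/mol for at least four in five counted steps. Applied here the rule yields 72.0 kcal/mol, the calculation 73.2 kcal/mol; that leaves 1.2 kcal/mol, which is outside the margin.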